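Let us start with what the drawing hands you, group by group: `COC(=O)[C:9](C#N)=[N+:7]=[N-:5].COC[C:2]#[CH:4]>>COC[C:2]1=[CH:4][C@:9](C#N)(C(=O)OC)[N:7]=[N:5]1`. As drawn, from left to right, this step is a 1,3-dipolar cycloaddition of a diazo compound to an alkyne.

Take the diazo compound. What sits on C9? Three things: an ester group, a cyano group and the nitrogen N7, joined to C9 by a double bond. The carbonyl carbon of the methyl ester and the cyano carbon are each bonded directly to C9, and C9 carries no hydrogen. N7 bears a formal positive charge and is bonded to the end nitrogen N5, which bears a formal negative charge.

Now the alkyne. Which atoms carry its triple bond? C2 and C4. C4 is the end of the chain and bears one hydrogen. C2 bears a methylene group, and that methylene is bonded to an ether oxygen, which carries a methyl group. You can call the whole substituent on C2 a methoxymethyl group, and it is the only substituent the alkyne has.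

Which bonds change? Two bonds form, both between the two molecules. C9-C4 forms, joining the carbon with the ester and cyano groups to the hydrogen-bearing end of the alkyne. N5-C2 forms, joining the end nitrogen to the alkyne carbon with the methoxymethyl group. Within the diazo compound, C9-N7 drops to a single bond. Within the alkyne, C4-C2 drops to a double bond.

What is new in the product? A ring closed through C2, C4, C9, N7 and N5, drawn with no formal charges. C9 now bears four different groups, and the drawing gives it a defined configuration.

In this class two molecules meet at the saddle point; level, geometries and harmonic frequencies: B3LYP-D3(BJ)/def2-SVP; ideal gases, 298.15 K, 1 atm each; barriers count from the separated molecules. The Gibbs free energy of activation is the electronic barrier plus the changes in zero-point energy and thermal enthalpy, plus the entropy term, which is minus the temperature times the change in entropy. This reaction's barrier: 15.0 kcal/mol in electronic energy, 27.7 kcal/mol in free energy; the correction is +12.7 kcal/mol. The entropy term alone comes to +12.4 kcal/mol: at the saddle point two molecules move as one unit, and free motion has turned into vibration. In the 227 reactions counted for this class the median correction is +12.8 kcal/mol, four in five from +11.6 kcal/mol to +14.4 kcal/mol; here it lies inside that range. Adding 12.8 kcal/mol to the electronic barrier of each of these reactions gave the one in free energy to within 1.6 kcal/mol in at least four cases in five: the margin to keep. This reaction's own sum, 27.8 kcal/mol, misses the computed 27.7 kcal/mol by 0.1 kcal/mol: inside the margin.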